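On seeing `Cl[C:5]#[N+:7][N-:8]c1ccccc1.CC(=O)O[CH:4]=[CH2:6]>>CC(=O)O[C@@H:4]1[C:5](Cl)=[N:7][N:8](c2ccccc2)[CH2:6]1`, the forecaster thought of a high-energy dipole that should bend with ease. As drawn, from left to right, this step is a 1,3-dipolar cycloaddition of a nitrile imine to an alkene. Partner A is `Cl[C:5]#[N+:7][N-:8]c1ccccc1`, which bears C5, N7 and N8, and partner B is `[CH2:6]=[CH:4]OC(C)=O`, which bears C4 and C6.

What can be read off the drawing? C5 carries the chlorine, N7 stands in the middle of the chain, and N8 carries the phenyl ring. C4 carries the ester oxygen, and C6 is a bare methylene end. Two bonds form, C5-C4 and N8-C6. The ring of the product holds C4, C5, N7, N8 and C6, five atoms in all. C4-C6 drops to a single bond, and C5-N7 is drawn triple in partner A and double in the product.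

What has to be known beyond the drawing? Three things: the height of the barrier, the lengths of the two forming bonds at the transition state, and the place of that transition state along the path.

The forecaster reasoned that the ester oxygen made the alkene electron rich. It reasoned that electrons should flow from the filled orbital of the alkene into the empty orbital of the dipole. N8 should be the nucleophilic end and should approach the unsubstituted C6. The forecaster expected the oxygen lone pair to support any positive character at C4. The acetoxy group on C4 should also hold back C5-C4. The forecaster expected N8-C6 to be the shorter of the two forming bonds at the transition state and C5-C4 the longer. The forecaster judged that the reactive dipole and the electron-rich alkene should keep the barrier down. It concluded that the transition state should lie early on the path, with both bonds still long.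

Does the path pause anywhere between its two ends? The path runs in one stage, and the transition state has a single imaginary frequency of 262i cm-1.

How long are the forming bonds at that point? The optimised structure has a C5-C4 distance of 2.34 Å at the transition state; the forecast of 2.35 Å for C5-C4 was 0.01 Å too long, which counts as a hit. For the other forming bond the same structure has an N8-C6 distance of 2.43 Å. The forecast of 2.25 Å for N8-C6 was 0.18 Å too short.

What does the motion across the saddle consist of? Of the stretching of the two forming bonds in the imaginary mode, C5-C4 makes up 59%.

What do these bonds reach in the finished ring? The path ends with a C5-C4 distance of 1.51 Å at the product end of the path and an N8-C6 distance of 1.46 Å.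

A distance is one measure, and the amount of bonding is another. Here the bond orders are of Wiberg's kind, in the IAO basis and the charges are IAO charges, at B3LYP-D3(BJ)/def2-SVP. The bond order of C5-C4 at the transition state, 0.23, and that of N8-C6, 0.19, are about the same. Within the partners, the same geometry has a C5-N7 bond order of 1.98 at the transition state, a C4-C6 bond order of 1.66 and an N7-N8 bond order of 1.41.

Where on the path does that place the transition state? On average the two forming bonds stand at 22% of their change in bond order, and the blind forecast that the transition state would be early holds: this is an early transition state.

That leaves the energies, and their terms have to be fixed before any of them is read: unless something else is named, an energy here is an electronic energy at ωB97M-V/def2-TZVP on geometries from B3LYP-D3(BJ)/def2-SVP in the gas phase and a barrier is counted from the separated molecules.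

What do the separate partners offer each other in their frontier orbitals? The gap from the HOMO of partner B to the LUMO of partner A at B3LYP-D3(BJ)/def2-SVP, 4.6 eV, is smaller than the gap from the HOMO of partner A to the LUMO of partner B at B3LYP-D3(BJ)/def2-SVP, 5.6 eV.

What does it cost them to take up the geometry of the saddle? The electronic distortion energy of partner A at B3LYP-D3(BJ)/def2-SVP in the gas phase, 8.8 kcal/mol, is larger than that of partner B, 2.9 kcal/mol. Set against that cost stands an electronic interaction energy of -11.4 kcal/mol between the two distorted partners at the transition state at B3LYP-D3(BJ)/def2-SVP in the gas phase.

And what does the whole step deliver? The calculation arrives at a reaction energy of -74.1 kcal/mol between the separate, relaxed molecules of the two sides, in electronic energy at ωB97M-V/def2-TZVP//B3LYP-D3(BJ)/def2-SVP in the gas phase.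

How high, then, is the saddle itself? One computed answer is a barrier of 5.9 kcal/mol above the separated molecules, in electronic energy at M06-2X/def2-TZVP//B3LYP-D3(BJ)/def2-SVP in the gas phase. Next to it stands a barrier of 4.2 kcal/mol above the separated molecules, in electronic energy at ωB97M-V/def2-TZVP//B3LYP-D3(BJ)/def2-SVP in the gas phase. The blind forecast of 11.0 kcal/mol for the barrier in electronic energy above the separated molecules at ωB97M-V/def2-TZVP//B3LYP-D3(BJ)/def2-SVP in the gas phase was 6.8 kcal/mol too high.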